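What would you think on seeing these two reactants side by side? The forecaster thought of a four-centre addition that should be very costly. Let me put the structures up before we go through that reasoning. The reactants are `C[C:7](=O)[OH:2]` and `C[CH:5]=[CH2:1]`, and the product is the single molecule `C[C:7](=O)[CH2:1][CH:5](C)[OH:2]`. Read the labels with me. In the reactant C7 carries a methyl group, a carbonyl oxygen and the hydroxyl oxygen O2. C1 is the methylene carbon of the alkene, and C5 is its neighbour, which carries a methyl group. Between reactants and product, C7-C1 forms, O2-C5 forms, and C7-O2 breaks. The four reacting atoms C7, C1, C5 and O2 make a ring of four atoms at the saddle point.

Now the forecast. The forecaster reasoned that a cyclic arrangement of four centres would enjoy no special stabilisation. It reasoned that the acid carbon should be an unwilling partner for an alkene with no activating group. The forecaster judged the hydroxyl group to be a poor leaving group from that carbon, and it expected the old carbon-oxygen bond to be largely broken before the new one could compensate. The methyl group on C5 was thought to help a little, but the forecaster expected no further help from the alkene. A very costly climb was what the forecaster expected from all this.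

And the look of the transition state? The forecaster expected the product to lie somewhat below the reactants. It reasoned that such a balance should put the transition state in the middle, neither early nor late. The forecaster pictured the new carbon-carbon bond as still long there, and it pictured the old carbon-oxygen bond as already stretched.

What does the calculation give? Geometry comes before energy. The saddle point shows lengths of 1.83 Å for C7-C1 and 2.01 Å for O2-C5 and 1.66 Å for C7-O2 at the transition state. For what follows you need a convention: the charges are IAO charges and the bond orders are of Wiberg's kind, in the IAO basis, at B3LYP-D3(BJ)/def2-SVP on the data set's geometries. On the new carbon-carbon bond, C7-C1 has made 57% of its change in bond order at the transition state. On the new carbon-oxygen bond, O2-C5 has made 34% of its change in bond order. On the bond that breaks, C7-O2 has made 43% of its change in bond order. Over the whole set, the three forming and breaking bonds have made 45% of their change in bond order on average. The calculation also gives a synchronicity of 0.87 at the transition state. How do the two new bonds compare? At the transition state, C7-C1 is further along than O2-C5.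

Now you need energies, and a word on how they are counted: the level is B3LYP-D3/TZVP in the gas phase and the energies are given in electronic energy, unless something else is named; a barrier is counted from the separate reactants, each as the data set optimised it on its own. The saddle point and the energies, at B3LYP-D3/TZVP, come from the RGD1 data set, which assigned the saddle point to this reaction with a trained classifier and reports no path followed from it at a DFT level; ours, on the data set's geometries, are the bond orders and charges, at B3LYP-D3(BJ)/def2-SVP. How high is the climb? The calculation gives a 47.1 kcal/mol barrier in electronic energy at B3LYP-D3/TZVP in the gas phase (above the separate reactants, each as the data set optimised it on its own). For the balance of the two sides it gives a reaction energy of -12.0 kcal/mol in electronic energy at B3LYP-D3/TZVP in the gas phase (between the molecules of the two sides, each as the data set optimised it on its own). For the way back the calculation gives a reverse barrier in electronic energy at B3LYP-D3/TZVP in the gas phase (above the product as the data set optimised it on its own) that comes to 59.1 kcal/mol.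

That leaves the verdicts, item by item. On the barrier: the blind forecast of 55.0 kcal/mol for the barrier in electronic energy at B3LYP-D3/TZVP in the gas phase (above the separate reactants, each as the data set optimised it on its own) lies 7.9 kcal/mol over the calculated value. On the bond that forms between the two carbons: the blind forecast of 2.10 Å for C7-C1 at the transition state is 0.27 Å longer than the calculated value. On the bond that breaks: the forecast of 1.95 Å for C7-O2 is 0.29 Å longer than the calculated value. On the position of the saddle point: the blind forecast that the transition state would be central holds: the transition state is central. A second calculation, at the more reliable ωB97M-V/def2-TZVP//B3LYP-D3(BJ)/def2-SVP and with each molecule at its lowest located minimum, gives this step a forward barrier of 55.2 kcal/mol.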